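`N[C:9]1=[N:2]C[CH:5](O)[N:8]1N`

An amino group sits on C9, a second amino group sits on N8 and a hydroxyl group sits on C5 in the reaction `N[C:9]1=[N:2]C[CH:5](O)[N:8]1N>>N/[C:9]([N:2]1C[CH:5]1O)=[N:8]\N`. A carbon-nitrogen bond forms, a carbon-nitrogen bond breaks, a carbon-nitrogen single bond becomes a double bond and a carbon-nitrogen double bond becomes a single bond: this pattern the step shares with the other members of its class, steps that start from one molecule, all from a public data set, all recomputed at one level. Membership goes by the changing bonds and by which of them share an atom, not by what else the molecule bears; the largest member has 9 non-hydrogen atoms. The reactant `N[C:9]1=[N:2]C[CH:5](O)[N:8]1N` is a five-membered ring made of C9, N2, a methylene carbon, C5 and N8. C9 is double-bonded to N2 and single-bonded to N8, and with its amino group it bears three nitrogen atoms. The methylene carbon links N2 to C5, which also bears one hydrogen. N8 is bonded to two ring carbons, C5 and C9, and to the nitrogen of its amino group. In the step C5-N8 breaks and the new bond C5-N2 forms, so C5 exchanges one ring nitrogen for the other. N8-C9 rises to a double bond and C9-N2 drops to a single bond. At the saddle point the reacting atoms C5, N2, C9 and N8 form a ring of four atoms. The product `N/[N:8]=[C:9](\N)[N:2]1C[CH:5]1O` holds a new three-membered ring of N2, the methylene carbon and C5. N2 now bears C9 as a substituent on that ring, C5 bears the hydroxyl group and one hydrogen beside its two ring bonds, and C9 bears its amino group, N2 and doubly bonded N8, itself bonded to an amino nitrogen. Measured from the minimum at the reactant end of the path, the two barriers share one level, B3LYP-D3(BJ)/def2-SVP, which also gave geometries and harmonic frequencies; the gas counts as ideal, 1 atm, 298.15 K; in this class one molecule passes through the saddle point. A free energy of activation holds more than the electronic barrier: the changes in zero-point energy and thermal enthalpy, and the entropy change times minus the temperature. The electronic barrier of this step, 62.2 kcal/mol, becomes 59.9 kcal/mol in free energy: the correction amounts to -2.3 kcal/mol. By itself the entropy term is -0.2 kcal/mol: on one molecule's way to the saddle point, translation and nearly all rotation stay as they were. 76 steps counted for the class: a median correction of -1.8 kcal/mol, four in five between -3.2 kcal/mol and -0.7 kcal/mol; this step's correction lies inside that range. For a further step of the class: its electronic barrier less 1.8 kcal/mol, margin 1.4 kcal/mol: enough in at least four of five counted steps. Applied here the rule yields 60.4 kcal/mol, the calculation 59.9 kcal/mol; that leaves 0.5 kcal/mol, which is inside the margin.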